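Which groups sit on the reacting atoms? The step as drawn is `C[C@@H:6]1[O:7][CH:3]=[C:4]1c1ccc([N+](=O)[O-])cc1>>C/[CH:6]=[C:4](\c1ccc([N+](=O)[O-])cc1)[CH:3]=[O:7]`. C6 carries a methyl group and one hydrogen, and it is a stereocentre. C4 carries a phenyl ring with a nitro group para to the point of attachment. C3 carries one hydrogen. O7 carries no group of its own and is bonded only to C3 and C6.

The step drawn here, read from left to right, is a four-electron ring opening of a 2H-oxete.

What makes up the ring of `C[C@@H:6]1[O:7][CH:3]=[C:4]1c1ccc([N+](=O)[O-])cc1`? It has four members: one oxygen and three carbons. Going round it, O7 is bonded to C3, C3 to C4, C4 to C6, and C6 back to O7. The ring's one double bond joins C3 and C4, and the other three ring bonds are drawn single.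

Which bonds change between the two structures? One bond breaks and none forms between atoms that were apart. O7-C6 breaks. O7-C3 rises to a double bond. C4-C6 rises to a double bond. C3-C4 drops to a single bond. No hydrogen changes its atom, and the product is an isomer of the reactant.

What is new in `C/[CH:6]=[C:4](/[CH:3]=[O:7])c1ccc([N+](=O)[O-])cc1`? The molecule is now an open chain with two double bonds. C3 is an aldehyde carbon, bearing its hydrogen and doubly bonded to O7. C6 and C4 now form a carbon-carbon double bond, with the methyl group and hydrogen on C6 and the nitrophenyl group on C4. As drawn, the methyl group and the nitrophenyl group stand cis across that bond, and C6 is no longer a stereocentre.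

Both barriers are electronic energies in the gas phase, counted from the reactant at its lowest located minimum, on geometries from B3LYP-D3(BJ)/def2-SVP. At B3LYP-D3(BJ)/def2-SVP this step's barrier is 23.0 kcal/mol, at B3LYP-D3(BJ)/def2-TZVP 21.3 kcal/mol: a move by -1.7 kcal/mol. The 206 steps of its class computed alike show -1.8 kcal/mol in the median for that change, eight of ten between -2.4 kcal/mol and -1.3 kcal/mol: this step lies inside that span. Add the class's median to a barrier at B3LYP-D3(BJ)/def2-SVP: in eight of ten or more of these steps the sum lay within 0.6 kcal/mol of the barrier at B3LYP-D3(BJ)/def2-TZVP; on a next step of the class allow for as much. For this step the sum is 21.2 kcal/mol and the barrier at B3LYP-D3(BJ)/def2-TZVP 21.3 kcal/mol: 0.1 kcal/mol apart, within the allowance.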